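Look at the rings first, and at how they are joined. Compound P, `CC(=O)Nc1nc(C)nc2n[c:2]([NH:1]C(C)=O)[c:8](-[c:6]3[c:3]([Cl:7])ccc[c:5]3Cl)[cH:4]c12`, is built on a pyrimidine ring fused edge to edge with a pyridine ring. The pyrimidine ring carries a methyl group and an acetylamino group, the pyridine ring carries a second acetylamino group at C2, and its C8 is joined by a single bond to C6 of a benzene ring that bears chlorines. Compound Q, `O=[N+]([O-])c1ccc(NCCNc2nc[c:14](-[c:15]3nnn[nH]3)[c:12](-[c:9]3[cH:10]cc(Cl)c[c:16]3Cl)[n:13]2)nc1`, is built on a lone pyrimidine ring. Its C14 holds a tetrazole ring through C15, its C12 is joined by a single bond to C9 of a benzene ring that also bears chlorines, and on the far side an ethylene diamine chain runs out to a pyridine ring with a nitro group.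

OrbMol v2, a neural network potential, gave the structures and energies. What is alike at the moving part? Each shows a biaryl-type turn through the plane. In both drawings a nitrogen-containing ring sits at one end of the axis and a chlorine-bearing benzene ring at the other, and each axis is a single carbon-carbon bond. What differs there? Next to the axis of compound P, C2 bears a nitrogen substituent, C4 bears a hydrogen, C5 bears a chlorine and C3 bears a chlorine. Of the four atoms beside the axis of compound Q, C16 bears a chlorine, C10 bears a hydrogen, C14 bears an aryl ring and N13 is bare. Keep those atoms in mind as you follow each ring round.

Take compound P now, and follow the benzene ring round C8-C6. How far does it swing? The twist of one ring against the other of compound P is about 65° before the turn, 19° at the saddle point and about 85° after the turn. Which atoms meet on the way through? At the saddle point C2 of compound P faces C3 and C4 faces C5. How near do they come? Where C2 of compound P passes C3, the nearest approach is N1···Cl7 at 2.89 Å. Does anything else move? N1-C2 of compound P turns as well on the way. The zero is the start, the scale gas-phase electronic energy. The whole journey has a 32.9 kcal/mol barrier for compound P. Each barrier comes from one starting conformer only. The step of compound P ends 4.5 kcal/mol above its start.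

Now do the same for compound Q, with the benzene ring swinging round C12-C9. What does the angle do this time? At the saddle point the twist about C12-C9 of compound Q comes to 2°; it is about 60° before the turn and about 55° after the turn. Who faces whom? At the saddle point C14 of compound Q faces C10 and N13 faces C16. Where C14 of compound Q passes C10, C15···H10 closes to 2.15 Å at the saddle point. What about the tetrazole ring? A turn about C14-C15 of compound Q comes with the motion. Read the energy of that journey and you find a saddle point 11.0 kcal/mol above the start for compound Q. Counted from the start, the final form of compound Q is 5.7 kcal/mol higher.

Which barrier is higher? Compound P has the higher barrier, 21.9 kcal/mol above that of compound Q. Keep the whole drawings in view as you read that gap, from the acetylamino groups of compound P to the nitro-bearing arm of compound Q. The molecules differ far from the axis too, and the barriers include those differences. The energies above all belong to the paths you have just followed. One saddle point was located for each molecule, and no further one was sought. One last word on where those energies come from. The potential mimics ωB97M-V/def2-TZVPD.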